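Student: How high is the barrier for turning `OOC1(O)COC1` into `OOC[C@@]1(O)CO1`, and how close could somebody come to it from the drawings alone?

Tutor: Let us begin with what the forecaster could see and what was hidden. It had the two structures, the list of the four bonds that change, the method and the medium. It had no energy, no distance and no bond order from the calculation. With labels the step is `O[O:2][C:3]1(O)C[O:6][CH2:1]1>>O[O:2][CH2:1][C@@:3]1(O)C[O:6]1`.

Read the drawings yourself. In the reactant C3 sits in a four-membered ring that also holds O6 and C1, and C3 bears a hydroxy group and the hydroperoxy group through O2. In the product C3 and O6 share a three-membered ring, and C1 stands outside that ring and bears O2. Two bonds break, C3-O2 and C1-O6. Two bonds form, C3-O6 and C1-O2. The reacting atoms C1, O2, C3 and O6 make a ring of four atoms at the transition state.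

Now the reasoning from the structures. The forecaster reasoned that two carbon-oxygen single bonds are exchanged for two of the same kind, so the two sides should lie close in energy. From that balance it expected a transition state near the middle. The forecaster judged a square of two carbons and two oxygens to be tight and electronically unfavourable, and it thought that the oxygen lone pairs would give little help. The forecaster thought that the hydroxy group on C3 would support positive character there as C3-O2 stretches, and that the peroxide oxygen would be a tolerable leaving group. The forecaster concluded that the barrier should be high all the same. On the lengths, it expected both breaking bonds to be clearly stretched, and it expected C3-O2 to be the longer of the two, since it thought that C3 would release its oxygen more readily.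

Next, what the calculation gives, geometry before energy. The saddle point shows C3-O2 at 1.92 Å and C1-O6 at 2.13 Å and C3-O6 at 2.00 Å and C1-O2 at 2.05 Å at the transition state. The forecast that C3-O2 would be the longer of the two breaking bonds does not hold. To judge what those distances mean for the bonding we need a measure: bond orders are Wiberg bond orders in the IAO basis and charges are IAO charges, at B3LYP-D3(BJ)/def2-SVP on the data set's geometries. For the two breaking bonds, C3-O2 has made 65% of its change in bond order at the transition state, and C1-O6 has made 61% of its change in bond order. For the two forming bonds, C3-O6 has made 19% of its change in bond order, and C1-O2 has made 35% of its change in bond order. Over the whole square, on average the four forming and breaking bonds stand at 45% of their change in bond order. The charges at the two ends of the closing three-membered ring come out as 0.39 e on C3 and -0.55 e on O6.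

Now your question about the height can be taken up, and a convention comes with it: barriers are counted from the reactant as the data set optimised it on its own; unless something else is named they are given in electronic energy, in the gas phase, at B3LYP-D3/TZVP. The RGD1 data set reports no path followed from this saddle point at a DFT level; it assigned the saddle point to this reaction with a trained classifier; the energies, at B3LYP-D3/TZVP, are the set's own, and the bond orders and charges are ours, at B3LYP-D3(BJ)/def2-SVP on the set's geometries. The data set lists this step in the opposite direction: the side told here as the reactant is the one that it lists as the product, and the barrier told here is counted from the data set's own energies of the saddle point and of that side. The calculation gives a barrier of 69.2 kcal/mol in electronic energy at B3LYP-D3/TZVP in the gas phase (above the reactant as the data set optimised it on its own). For the back reaction it gives a reverse barrier of 71.3 kcal/mol in electronic energy at B3LYP-D3/TZVP in the gas phase (above the product as the data set optimised it on its own). Between the two sides it gives a -2.1 kcal/mol reaction energy in electronic energy at B3LYP-D3/TZVP in the gas phase (between the molecules of the two sides, each as the data set optimised it on its own).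

That leaves the verdicts, item by item. On the barrier: the blind forecast of 48.0 kcal/mol for the barrier in electronic energy at B3LYP-D3/TZVP in the gas phase (above the reactant as the data set optimised it on its own) lies 21.2 kcal/mol under the calculated value. On the place of the saddle point between the two sides: the blind forecast that the transition state would be central holds: this is a central transition state. On the bond from C3 to the peroxide oxygen: the blind forecast of 2.00 Å for C3-O2 at the transition state is 0.08 Å longer than the calculated value and counts as a hit. On the ring bond that opens: the forecast of 1.95 Å for C1-O6 is 0.18 Å shorter than the calculated value.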